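`N#C/[CH:9]=[CH:3]/[CH:7]=[CH2:1].CC(C)[CH:2]=[O:6]>>CC(C)[C@@H:2]1[CH2:1][CH:7]=[CH:3][C@@H:9](C#N)[O:6]1`

`[CH2:1]=[CH:7][CH:3]=[CH2:9].CC(C)[CH:2]=[O:6]>>CC(C)[C@H:2]1[CH2:1][CH:7]=[CH:3][CH2:9][O:6]1`

Read from left to right, both reactions drawn here are of one class: each is a hetero-Diels-Alder reaction of a diene with a heterodienophile.

In the cyano member and the hydrogen member alike, the aldehyde is the same molecule: its carbonyl carbon C2 carries an isopropyl group and a hydrogen and is double-bonded to O6. The partner in each member is a chain of four carbons in the sequence C1, C7, C3, C9, with double bonds at C1-C7 and C3-C9 and a single bond at C7-C3, and C1 is a methylene end in both. The reacting atoms and the bond changes are shared by the two members. C1-C2 forms as a new carbon-carbon bond, and C9-O6 forms as a new carbon-oxygen bond. No bond breaks. C1-C7, C3-C9 and C2-O6 each drop to a single bond, and C7-C3 rises to a double bond. The one group that is changed sits on C9, an atom of the new bond C9-O6: C9 bears a cyano group in the cyano member and a hydrogen in the hydrogen member, where it is a second methylene end. Each product is a dihydropyran, a ring of six atoms running O6, C2, C1, C7, C3, C9, with the isopropyl group on C2. In the product of the cyano member, the cyano group stands on C9, the ring carbon bonded to O6; in that of the hydrogen member, C9 is a ring methylene.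

The barriers are given in electronic energy, in the gas phase; no lower barrier is named where the two lie within 1.0 kcal/mol; for either member a barrier is the height above the separated molecules; one set of geometries, from B3LYP-D3(BJ)/def2-SVP, serves both levels. The members are compared by their exo transition states, and the endo ones are left out.

At B3LYP-D3(BJ)/def2-SVP the barrier is 25.2 kcal/mol for the cyano member and 22.8 kcal/mol for the hydrogen member: the two lie 2.4 kcal/mol apart, and the hydrogen member has the lower barrier.

The cyano member comes to a barrier of 28.9 kcal/mol at B3LYP-D3(BJ)/def2-TZVP, the hydrogen member to one of 26.3 kcal/mol; the gap is 2.6 kcal/mol, and the lower barrier is the hydrogen member's.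

Between B3LYP-D3(BJ)/def2-SVP and B3LYP-D3(BJ)/def2-TZVP the two barriers move by +3.7 kcal/mol (the cyano member) and +3.5 kcal/mol (the hydrogen member); the gap, the hydrogen member's barrier less the cyano member's, goes from -2.4 kcal/mol to -2.6 kcal/mol: a move of 0.2 kcal/mol.

Over 509 counted pairs, made of 516 reactions of this class, a gap moves by 0.3 kcal/mol in the median where a barrier moves by 3.8 kcal/mol (sizes alone), and by 0.9 kcal/mol or less in eight pairs of ten; of the 357 pairs whose gap is called at B3LYP-D3(BJ)/def2-SVP, the order at B3LYP-D3(BJ)/def2-TZVP is the same in 334, the reverse in 1 and too close to call in 22; the count takes in this pair too.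

With a further pair of the class in view, what the gap is at B3LYP-D3(BJ)/def2-SVP serves as the estimate at B3LYP-D3(BJ)/def2-TZVP, and eight of ten stay within 0.9 kcal/mol of that; a barrier by itself moves by 3.8 kcal/mol in the median, at least twice as far as a gap (0.3 kcal/mol); these numbers leave aside how near either level comes to the truth.

With 0.2 kcal/mol, the move of this pair's gap lies within the allowance of 0.9 kcal/mol; and the order stands: the lower barrier is the hydrogen member's at B3LYP-D3(BJ)/def2-SVP and at B3LYP-D3(BJ)/def2-TZVP.

How often such an estimate holds was counted on some computed cases of the class; for further cases it may hold less often.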